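Notes to self on a single decarboxylation step. The forecaster could see the structures, the bonds that change, the level and the medium, and it could see no number from the calculation. The step as drawn: `CC(C)C[C@@:4](C)([C:6](=[O:9])[O-:8])[N+:3](=[O:5])[O-:1]>>CC(C)C/[C:4](C)=[N+:3](\[O-:5])[O-:1].[C:6](=[O:9])=[O:8]`.

The step drawn here, read from left to right, is a loss of carbon dioxide from a nitroacetate anion.

Reading the drawing first. C4 carries a methyl group, an isobutyl group, the nitro group through N3, and the carboxylate carbon C6. On the right-hand side, C6 has left with O8 and O9 as carbon dioxide. C6-C4 breaks. C4-N3 rises to a double bond, N3-O5 drops to a single bond, and O8-C6 rises to a double bond. No proton moves.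

The forecaster reasoned that the electron pair left on C4 would be taken up by the nitro group. It reasoned that this group would be an excellent acceptor, so the leaving fragment would never be a true carbanion. It also thought that releasing a small molecule would help the step along. The forecaster judged that the continuum would treat the nitronate and carboxylate charges about alike, so solvation should neither help nor hurt much. It concluded that the barrier should be reasonably accessible. The forecaster pictured C6-C4 as considerably stretched but still unsevered at the transition state. It concluded that this transition state should be central.

Now the energies. What follows is free energy (harmonic, 1 M) at ωB97M-V/def2-TZVP on geometries from B3LYP-D3(BJ)/ma-def2-SVP (with p functions on hydrogen) in a conductor-like polarizable continuum model of water, with each barrier counted from the minimum at the reactant end of the path, wherever nothing else is named; the geometries were optimised in that medium too.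

For the climb to the transition state, the calculation gives a 15.6 kcal/mol barrier above the minimum at the reactant end of the path, in free energy (harmonic, 1 M) at ωB97M-V/def2-TZVP//B3LYP-D3(BJ)/ma-def2-SVP (with p functions on hydrogen) in a conductor-like polarizable continuum model of water. The blind forecast of 21.0 kcal/mol for the barrier in free energy (harmonic, 1 M) above the minimum at the reactant end of the path at ωB97M-V/def2-TZVP//B3LYP-D3(BJ)/ma-def2-SVP (with p functions on hydrogen) in a conductor-like polarizable continuum model of water turned out 5.4 kcal/mol too high.

For the step as a whole, the result is a reaction energy that comes to 5.8 kcal/mol between the minima at the two ends of the path, in free energy (harmonic, 1 M) at ωB97M-V/def2-TZVP//B3LYP-D3(BJ)/ma-def2-SVP (with p functions on hydrogen) in a conductor-like polarizable continuum model of water.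

Next, the geometry of the breaking bond. The optimised structures have a C6-C4 distance of 1.59 Å at the reactant end of the path and a C6-C4 distance of 2.31 Å at the transition state. The forecast of 2.20 Å for C6-C4 turned out 0.11 Å too short, which counts as a hit.

Then the electronic side of the same path. By bond order is meant the Wiberg bond order in the IAO basis, by charge the IAO charge, at B3LYP-D3(BJ)/ma-def2-SVP (with p functions on hydrogen).

For the carboxylate carbon, the calculation has 0.52 e on C6 at the reactant end of the path and 0.62 e on C6 at the transition state. For the other carbon of the breaking bond, the values are 0.03 e on C4 at the reactant end of the path and -0.04 e on C4 at the transition state.

On to the bonds at the saddle point. The departing fragment has O8-C6 with a bond order of 1.80 and C6-O9 with a bond order of 1.80. Around nitrogen, the structure has C4-N3 with a bond order of 1.27, N3-O5 with a bond order of 1.25 and N3-O1 with a bond order of 1.25. The breaking bond itself appears as C6-C4 with a bond order of 0.21.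

Along the path the bonds change in one stage.

One question remains: how far has the breaking bond come? C6-C4 stands at 75% of its change in bond order at the transition state. The blind forecast that the transition state would be central does not hold: the transition state is late.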